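Notes to self on the four ways these two molecules can join. The diene is `CC(=O)O/[CH:8]=[CH:2]/[CH:6]=[CH2:9]`. The acetoxy group sits on C8, one end of the four-carbon chain, and the other end, C9, is a plain methylene with no substituent. Between them lie C2 and C6, each with one hydrogen. The dienophile is `C/[CH:7]=[CH:1]/C#N`. The cyano group sits on C1 and the methyl group on C7, so each carbon of the double bond carries one group.

Whichever way the ends meet, two carbon-carbon bonds form and the ring that closes has six members. C6-C2 rises to a double bond, while C9-C6, C2-C8 and C7-C1 each drop to a single bond. The fork lies in the pairing of the ends. In the ortho paths C9-C7 and C8-C1 form, as in `CC(=O)O/[CH:8]=[CH:2]/[CH:6]=[CH2:9].C/[CH:7]=[CH:1]/C#N>>CC(=O)O[C@H:8]1[CH:2]=[CH:6][CH2:9][C@H:7](C)[C@H:1]1C#N`. In the meta paths C9-C1 and C8-C7 form, as in `CC(=O)O/[CH:8]=[CH:2]/[CH:6]=[CH2:9].C/[CH:7]=[CH:1]/C#N>>CC(=O)O[C@H:8]1[CH:2]=[CH:6][CH2:9][C@@H:1](C#N)[C@@H:7]1C`. Within each pair the bonds are the same, and the names endo and exo tell the two paths apart. That makes four products: endo ortho `CC(=O)O[C@H]1C=CC[C@H](C)[C@H]1C#N`, endo meta `CC(=O)O[C@H]1C=CC[C@@H](C#N)[C@@H]1C`, exo ortho `CC(=O)O[C@H]1C=CC[C@@H](C)[C@@H]1C#N` and exo meta `CC(=O)O[C@H]1C=CC[C@H](C#N)[C@H]1C`.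

The forecaster reasoned that the acetoxy-bearing C8 should pair with the cyano-bearing C1 and that C7 with its methyl should meet the unsubstituted C9. The forecaster thought that this ortho pairing would be electronically matched and that the meta pairing would be mismatched. The forecaster expected that both ortho paths would lie below both meta paths. It reasoned that endo should edge out exo within each pair, by less than the gap between ortho and meta. The forecaster expected that the barriers would rise in the order endo ortho, exo ortho, endo meta, exo meta.

Unless something else is named, an energy here is an electronic energy at ωB97M-V/def2-TZVP on geometries from B3LYP-D3(BJ)/def2-SVP in the gas phase, and a barrier is counted from the separated molecules. The blind forecast that the barriers would rise in the order the endo ortho path, the exo ortho path, the endo meta path and the exo meta path does not hold: in rising order of the barrier in electronic energy above the separated molecules at ωB97M-V/def2-TZVP//B3LYP-D3(BJ)/def2-SVP in the gas phase: the endo ortho path, 18.9 kcal/mol, and the exo meta path, 19.9 kcal/mol, about the same; the exo ortho path, 21.2 kcal/mol, and the endo meta path, 21.7 kcal/mol, about the same.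

Now the transition states, each in turn. At each one the reacting atoms form a ring of six atoms. By bond order is meant the Wiberg bond order in the IAO basis, by charge the IAO charge, at B3LYP-D3(BJ)/def2-SVP. The transition state is early in all four paths.

The endo ortho path is the place to start. C8-C1 at the transition state of the endo ortho path, 2.42 Å, is longer than C9-C7, 2.11 Å. Turning to the endo meta path, C9-C1 at the transition state of the endo meta path, 2.25 Å, and C8-C7, 2.23 Å, are about the same. At the transition state of the endo meta path, C8-C7 and C9-C1 are about equally far along. For the exo ortho path, C9-C7 at the transition state of the exo ortho path, 2.11 Å, is shorter than C8-C1, 2.42 Å. And for the exo meta path, C9-C1 at the transition state of the exo meta path, 2.30 Å, is longer than C8-C7, 2.17 Å.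

Next, the two dienophile carbons at each saddle point. The endo ortho structure carries -0.22 e on C1 at the transition state of the endo ortho path and -0.08 e on C7. The endo meta structure carries -0.18 e on C1 at the transition state of the endo meta path and -0.11 e on C7. The exo ortho structure carries -0.22 e on C1 at the transition state of the exo ortho path and -0.07 e on C7. The exo meta structure carries -0.19 e on C1 at the transition state of the exo meta path and -0.10 e on C7.

Then the gaps between the paths. Setting the endo ortho path beside the exo meta path, the barrier in electronic energy above the separated molecules at ωB97M-V/def2-TZVP//B3LYP-D3(BJ)/def2-SVP in the gas phase of the endo ortho path and that of the exo meta path lie 1.0 kcal/mol apart, which counts as about the same. The endo ortho path and the exo meta path lie too close to name a winner. Between the two ortho paths, the barrier in electronic energy above the separated molecules at ωB97M-V/def2-TZVP//B3LYP-D3(BJ)/def2-SVP in the gas phase of the endo ortho path lies 2.3 kcal/mol below that of the exo ortho path. Between the two endo paths, the barrier in electronic energy above the separated molecules at ωB97M-V/def2-TZVP//B3LYP-D3(BJ)/def2-SVP in the gas phase of the endo meta path lies 2.8 kcal/mol above that of the endo ortho path. Over all four paths the calculation has a range of 2.8 kcal/mol between the lowest and the highest value of the barrier in electronic energy above the separated molecules at ωB97M-V/def2-TZVP//B3LYP-D3(BJ)/def2-SVP in the gas phase in the series.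

Now the products. The ring closure comes with a reaction energy on the endo ortho path of -45.3 kcal/mol in electronic energy between the separate, relaxed molecules of the two sides at ωB97M-V/def2-TZVP//B3LYP-D3(BJ)/def2-SVP in the gas phase. Beside it stands a reaction energy on the endo meta path of -44.8 kcal/mol in electronic energy between the separate, relaxed molecules of the two sides at ωB97M-V/def2-TZVP//B3LYP-D3(BJ)/def2-SVP in the gas phase. Then comes a reaction energy on the exo ortho path of -45.3 kcal/mol in electronic energy between the separate, relaxed molecules of the two sides at ωB97M-V/def2-TZVP//B3LYP-D3(BJ)/def2-SVP in the gas phase. The fourth entry is a reaction energy on the exo meta path of -46.1 kcal/mol in electronic energy between the separate, relaxed molecules of the two sides at ωB97M-V/def2-TZVP//B3LYP-D3(BJ)/def2-SVP in the gas phase.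

For the record, the geometry calculations carry barriers of their own. The endo paths have a 12.4 kcal/mol barrier in electronic energy above the separated molecules at B3LYP-D3(BJ)/def2-SVP in the gas phase on the endo ortho path and a 15.9 kcal/mol barrier in electronic energy above the separated molecules at B3LYP-D3(BJ)/def2-SVP in the gas phase on the endo meta path. The exo paths have a 14.9 kcal/mol barrier in electronic energy above the separated molecules at B3LYP-D3(BJ)/def2-SVP in the gas phase on the exo ortho path and a 13.8 kcal/mol barrier in electronic energy above the separated molecules at B3LYP-D3(BJ)/def2-SVP in the gas phase on the exo meta path.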